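The forecaster could see the drawn structures, the list of bonds that change, the level and the medium; it could see no number of the calculation. The reaction is `C[N:7]([NH:5]N)[CH2:8][CH:3]=O>>C[N:7]=[CH2:8].N[NH:5][CH:3]=O`. The reactant `C[N:7]([CH2:8][CH:3]=O)[NH:5]N` bears on N7 a methyl group, the hydrazine nitrogen N5 and the methylene carbon C8, and C8 in turn bears the aldehyde carbon C3. In the products, `[CH2:8]=[N:7]C` and `N[NH:5][CH:3]=O`, N5 is bonded to C3, and N7 and C8 share a double bond. Between the two drawings N5-C3 forms, C8-C3 breaks, N7-N5 breaks, and C8-N7 rises to a double bond. The four reacting atoms N7, C8, C3 and N5 form a ring of four atoms at the transition state.

The forecaster reasoned that a ring this small would force poor orbital overlap, so that the barrier should be high. It reasoned that the aldehyde carbon should be electrophilic and that N5 should be a good nucleophile toward it. The forecaster thought that this attack would push the other two bonds apart. The nitrogen-nitrogen bond was thought to be weak, and the lone pair on N7 was expected to feed the growing double bond to C8. The forecaster judged that the formyl hydrazine product would make the overall change close to thermoneutral or mildly favourable, so that the transition state should lean to neither side. The forecaster concluded that the saddle point would be central, that the new bond N5-C3 should stand near the middle of its formation, and that N7-N5 should be stretched beyond its normal length while the two atoms would still interact.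

The geometry comes next. At the saddle point the calculation gives N5-C3 at 1.57 Å and C8-C3 at 1.73 Å and N7-N5 at 1.93 Å at the transition state. How much bonding these distances carry needs a definition: the bond orders are of Wiberg's kind, in the IAO basis and the charges are IAO charges, at B3LYP-D3(BJ)/def2-SVP on the data set's geometries. By that count the calculation gives a bond order of 0.79 for N5-C3 at the transition state and a bond order of 0.50 for N7-N5. The carbon-carbon bond of the ring is set beside the nitrogen-nitrogen bond: the bond order of C8-C3 at the transition state, 0.66, is larger than that of N7-N5, 0.50. The fourth edge of the ring shows a bond order of 1.19 for C8-N7 at the transition state. Expressed as shares of each bond's change, N5-C3 stands at 63% of its change in bond order, and C8-C3 stands at 33% of its change in bond order. For the third bond, N7-N5 stands at 50% of its change in bond order. Over the ring, on average the three forming and breaking bonds stand at 49% of their change in bond order.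

The energies need their convention: the level is B3LYP-D3/TZVP in the gas phase and the energies are given in electronic energy, unless something else is named; a barrier is counted from the reactant as the data set optimised it on its own. The RGD1 data set reports no path followed from this saddle point at a DFT level; it assigned the saddle point to this reaction with a trained classifier; the energies, at B3LYP-D3/TZVP, are the set's own, and the bond orders and charges are ours, at B3LYP-D3(BJ)/def2-SVP on the set's geometries. For the forward direction the calculation gives a barrier in electronic energy at B3LYP-D3/TZVP in the gas phase (above the reactant as the data set optimised it on its own) that comes to 48.9 kcal/mol. The balance of the two sides is a -21.3 kcal/mol reaction energy in electronic energy at B3LYP-D3/TZVP in the gas phase (between the molecules of the two sides, each as the data set optimised it on its own). At this level and counted this way, the reaction lies further downhill than the forecaster's guess of close to thermoneutral or mildly favourable. For the back reaction the calculation gives a 70.2 kcal/mol reverse barrier in electronic energy at B3LYP-D3/TZVP in the gas phase (above the separate products, each as the data set optimised it on its own).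

The verdicts can now be taken item by item. On the height of the barrier: the blind forecast of 43.0 kcal/mol for the barrier in electronic energy at B3LYP-D3/TZVP in the gas phase (above the reactant as the data set optimised it on its own) was 5.9 kcal/mol too low. On the forming bond: the blind forecast of 1.95 Å for N5-C3 at the transition state was 0.38 Å too long. On the breaking nitrogen-nitrogen bond: the forecast of 1.85 Å for N7-N5 was 0.08 Å too short, which counts as a hit. On the position of the saddle point: the blind forecast that the transition state would be central holds: the saddle point is central.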